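The (methoxycarbonyl)methyl member is drawn as `COC(=O)C[N+:7]([B-:4](F)(F)[CH2:6][CH:2]=[CH2:3])=[CH2:9]>>COC(=O)C[N:7]([B:4](F)F)[CH2:9][CH2:3][CH:2]=[CH2:6]`, and the acetoxymethyl member as `CC(=O)OC[N+:7]([B-:4](F)(F)[CH2:6][CH:2]=[CH2:3])=[CH2:9]>>CC(=O)OC[N:7]([B:4](F)F)[CH2:9][CH2:3][CH:2]=[CH2:6]`. One class holds both reactions shown: taken from left to right as drawn, either one is a transfer of the allyl group from boron to the imine carbon within the adduct of an allylborane with an imine, over a ring of six, giving an aminoborane. Both members share one reacting core. On the left-hand side of each, B4 carries two fluorines and an allyl group bound through C6, with C2 double-bonded to the terminal C3. B4 is also bonded to N7, which is double-bonded to the methylene carbon C9. B4 bears a formal negative charge and N7 a formal positive one. On the right-hand side of each stands an uncharged aminoborane, with B4 three-coordinate and N7 bearing a four-carbon chain that runs through C9, C3, C2 and C6. The right-hand side has a new bond, C3-C9, and C6-B4 is lost. C2-C6 rises to a double bond, while C3-C2 and N7-C9 each drop to a single bond. The group that changes from one member to the other stands on N7 on both sides of the reaction, directly on an atom whose bonds change. Its methylene carbon is bonded to N7. In the (methoxycarbonyl)methyl member, that carbon bears the carbonyl carbon of a methyl ester; in the acetoxymethyl member, it bears the oxygen of an acetate. The four numbers rest on the structures optimised at B3LYP-D3(BJ)/def2-SVP; right-hand side less left-hand side, taken between the reactant and the product, each at its lowest located minimum: that is either member's reaction energy; lower means further towards the negative; at 1.0 kcal/mol or less apart, two reaction energies are too close to call; gas phase and electronic energy are common to the four reaction energies. At B3LYP-D3(BJ)/def2-SVP the reaction energy of the (methoxycarbonyl)methyl member is -26.1 kcal/mol and that of the acetoxymethyl member -28.9 kcal/mol: the acetoxymethyl member is lower in reaction energy by 2.8 kcal/mol. The (methoxycarbonyl)methyl member has a reaction energy of -26.3 kcal/mol at B3LYP-D3(BJ)/def2-TZVP, the acetoxymethyl member one of -29.0 kcal/mol, so that the acetoxymethyl member lies 2.7 kcal/mol lower. The difference, the acetoxymethyl member's reaction energy less the (methoxycarbonyl)methyl member's, is what a formal exchange would cost or give: the acetoxymethyl member's reaction forwards together with the (methoxycarbonyl)methyl member's backwards. Between B3LYP-D3(BJ)/def2-SVP and B3LYP-D3(BJ)/def2-TZVP the shifts in reaction energy are -0.2 kcal/mol for the (methoxycarbonyl)methyl member, -0.1 kcal/mol for the acetoxymethyl member; the difference reads -2.8 kcal/mol at B3LYP-D3(BJ)/def2-SVP and -2.7 kcal/mol at B3LYP-D3(BJ)/def2-TZVP and so changes by 0.1 kcal/mol. For 182 counted pairs from 134 reactions of the class, the median sizes are 0.9 kcal/mol for the shift of a reaction energy and 0.4 kcal/mol for the change of a difference; in eight pairs out of ten the change stays at 0.8 kcal/mol or less; ranking is possible at B3LYP-D3(BJ)/def2-SVP for 102 pairs: at B3LYP-D3(BJ)/def2-TZVP the ranking comes out the same in 90, opposite in none, too close to call in 12; this pair was itself counted for the class. Looking ahead to the next pair of this class, no correction is applied: the difference at B3LYP-D3(BJ)/def2-SVP is taken over at B3LYP-D3(BJ)/def2-TZVP, and eight times out of ten that misses by 0.8 kcal/mol or less; the lower member stays the lower in 90 of 102 pairs that can be ranked; single reaction energies are shifted at least twice as much, 0.9 kcal/mol against 0.4 kcal/mol in the median; agreement between the two settings is counted; the accuracy of either level is a separate matter. Held against that rule, this pair's difference changes by 0.1 kcal/mol, within the rule's 0.8 kcal/mol; the acetoxymethyl member stays the lower member, at B3LYP-D3(BJ)/def2-SVP and at B3LYP-D3(BJ)/def2-TZVP.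

How often such an estimate holds was counted on some computed cases of the class; for further cases it may hold less often.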